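`N[O:3]/[CH:1]=[C:5](/O)[CH:8]=O`

The ring of the reacting atoms at the saddle point has four atoms: C1, O3, C8 and C5. The step as drawn: `N[O:3]/[CH:1]=[C:5](/O)[CH:8]=O>>O[C:5]#[CH:1].N[O:3][CH:8]=O`. The steps of one class all share one pattern of changing bonds between the same elements; in this step a carbon-oxygen bond forms, a carbon-carbon bond breaks, a carbon-oxygen bond breaks and a carbon-carbon double bond becomes a triple bond; the members are steps that start from one molecule, taken from a public data set and computed anew. In the steps of one class the same bonds change and the same ones share an atom; the members have at most 10 non-hydrogen atoms. The reactant is a small open-chain molecule, an enol and an aldehyde at once, built on the double bond C1-C5. C1 bears one hydrogen and the oxygen O3, and O3 carries an amino group. C5 bears a hydroxyl group and the aldehyde carbon C8, which has its own hydrogen and its carbonyl oxygen. As drawn, O3 and C8 stand cis across the double bond, and no atom carries a formal charge. Four bonds change, and one molecule gives two. C8-O3 forms, joining the aldehyde carbon to the oxygen that holds the amino group. C5-C8 breaks, C1-O3 breaks, and C5-C1 becomes a triple bond. One product is ethynol, where the new triple bond has the hydroxyl group on C5 and the hydrogen on C1. The other is the formyl ester of hydroxylamine, where C8 now bears O3. The two barriers told here count from the minimum at the reactant end of the path; in this class one molecule passes through the saddle point; all at B3LYP-D3(BJ)/def2-SVP in the gas phase, the geometries and harmonic frequencies too. Vibrations keep half a quantum each even at absolute zero: the zero-point energy; its change on the way to the saddle point goes into the barrier. For this step the calculation gives 83.6 kcal/mol in electronic energy and 80.9 kcal/mol with zero-point energy: its correction is -2.7 kcal/mol. -3.4 kcal/mol is the median correction over 78 of the class's steps, and -4.2 kcal/mol to -2.4 kcal/mol holds four in five of them; the step told here lies inside that range. The rule to carry over: electronic barrier less 3.4 kcal/mol gives the barrier with zero-point energy, within 1.0 kcal/mol for at least four in five counted steps. Checked on this step itself: 80.2 kcal/mol from the rule, 80.9 kcal/mol from the calculation, a distance of 0.7 kcal/mol, inside the margin.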